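`C=C[C:4]#[N+:1][O-:6].CC(C)(C)[C:5]#[CH:8]>>C=C[c:4]1[n:1][o:6][c:5](C(C)(C)C)[cH:8]1`

`[CH:4]#[N+:1][O-:6].CC(C)(C)[C:5]#[CH:8]>>CC(C)(C)[c:5]1[o:6][n:1][cH:4][cH:8]1`

Read from left to right, both reactions drawn here are of one class: each is a 1,3-dipolar cycloaddition of a nitrile oxide to an alkyne.

The single change between the two structures is the group on C4, the carbon of the nitrile oxide: a vinyl group in the vinyl member, a hydrogen atom in the hydrogen member. Each nitrile oxide is a chain of three atoms, C4, N1 and O6, with C4-N1 drawn as a triple bond, a formal positive charge on N1 and a formal negative charge on O6. The partner in both reactions is the same terminal alkyne: C8 carries a hydrogen atom, C5 carries the tert-butyl group, and C8-C5 is drawn as a triple bond. In both reactions two bonds form, C4-C8 and O6-C5, and no bond is drawn as breaking. C4-N1 and C8-C5 remain as ring bonds of the product, each without its triple bond. The changed group stands directly on C4, a reacting atom, and the double bond of the vinyl group is drawn alike on both sides. Each product is an isoxazole, a ring of five atoms made up of C4, N1, O6, C5 and C8, with the tert-butyl group on C5 and the formal charges gone. On C4 it bears the vinyl group in the vinyl member and a hydrogen atom in the hydrogen member.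

The barriers are given at B3LYP-D3(BJ)/def2-SVP, in the gas phase, all of them; the geometries come from B3LYP-D3(BJ)/def2-SVP for both kinds of energy, the harmonic frequencies from the same level; which barrier is the lower is said only for gaps over 1.0 kcal/mol; for either member a barrier is the height above the separated molecules; a free energy here means 298.15 K and an ideal gas at 1 atm for every molecule; from two separated molecules a barrier in free energy also counts the free motion that is lost when the two move as one at the saddle point, which the electronic energy leaves out. The vinyl member comes to a barrier of 9.0 kcal/mol in electronic energy, the hydrogen member to one of 10.1 kcal/mol; the vinyl member's is the lower by 1.1 kcal/mol. In free energy one finds a barrier of 21.0 kcal/mol for the vinyl member and of 21.2 kcal/mol for the hydrogen member: the two lie 0.2 kcal/mol apart, too close to call. With the change of the kind of energy the vinyl member's barrier moves by +12.0 kcal/mol and the hydrogen member's by +11.1 kcal/mol; the gap between the two, counted as the hydrogen member's barrier less the vinyl member's, changes from +1.1 kcal/mol to +0.2 kcal/mol, by 0.9 kcal/mol. Over 182 counted pairs, made of 139 reactions of this class, the same change of the kind of energy moves a barrier by 12.2 kcal/mol in the median and a pair's gap by 0.6 kcal/mol, sizes without sign; eight of ten gaps move by 1.2 kcal/mol or less; counted over the 99 pairs whose gap is called in electronic energy: the same order in free energy in 81, the other order in 1, too close to call in 17; the count takes in this pair too. If a further pair of this class is in question, the estimate of the gap in free energy is the gap in electronic energy, to within 1.2 kcal/mol in eight cases of ten; the barriers themselves move at least twice as far: 12.2 kcal/mol in the median against 0.6 kcal/mol; these numbers leave aside how near the harmonic treatment comes to the truth. With 0.9 kcal/mol, the move of this pair's gap lies within the allowance of 1.2 kcal/mol; and the order that is called in electronic energy cannot be called in free energy.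

How often such an estimate holds was counted on some computed cases of the class; for further cases it may hold less often.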